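`CCC(=O)/[C:1](C)=[S+:2]/[O-:6].c1coc([C:9]#[CH:7])n1`

You have two bonds to make in this step, C1-C7 and O6-C9, and here is the reaction as drawn: `CCC(=O)/[C:1](C)=[S+:2]/[O-:6].c1coc([C:9]#[CH:7])n1>>CCC(=O)[C@:1]1(C)[S:2][O:6][C:9](c2ncco2)=[CH:7]1`. As drawn, from left to right, this step is a 1,3-dipolar cycloaddition of a sulfine (a thiocarbonyl oxide) to an alkyne. This sulfine has two forms, and this step starts from the one with the larger group on carbon across from the oxygen; its barrier and reaction energy count from that form alone.

Now read the structures with me. In the sulfine, C1 carries a methyl group and a propanoyl group and is double-bonded to S2. S2 is also bonded to O6, with the formal plus charge on S2 and the formal minus charge on O6. In the alkyne, C7 is the end carbon with its hydrogen, and C9 bears the oxazole ring. Join C1 to C7 and O6 to C9, and you can walk round from C1 to S2, O6, C9, C7 and back to C1. The product as drawn holds a ring of five atoms. The drawing shows more. C1-S2 drops to a single bond. C7-C9 is drawn triple on the left and double on the right.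

The open matters lie on the path, so let us settle how we talk about it. For the energies, here the level is B3LYP-D3(BJ)/def2-SVP in the gas phase, energies are told in electronic energy and a barrier is measured from the complex of the two partners, save where something else is named. For the bonds, by bond order is meant the Wiberg bond order in the IAO basis, by charge the IAO charge.

Now walk from the reactant end and keep your eye on C1-C7 and O6-C9. Once 1% of the stretch of the path in which the bonds change lies behind, the electronic energy at B3LYP-D3(BJ)/def2-SVP in the gas phase has come to 15.0 kcal/mol above the complex of the two partners; C1-C7 measures 2.52 Å (bond order 0.07), O6-C9 measures 2.68 Å (0.04).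

Where does the transition state lie? The transition state lies at 31% of the stretch of the path in which the bonds change. How high does it stand? The calculation gives a barrier of 24.3 kcal/mol in electronic energy above the complex of the two partners at B3LYP-D3(BJ)/def2-SVP in the gas phase. Beside it stands a barrier of 31.2 kcal/mol in electronic energy above the complex of the two partners at ωB97M-V/def2-TZVP//B3LYP-D3(BJ)/def2-SVP in the gas phase. Which of the two new bonds has come further there? At the transition state, O6-C9 is less advanced than C1-C7. And is this transition state early or late? Early or late is judged here by the bond orders: on average the two forming bonds have come 32% of their way at the transition state (early under 40%, late over 60%), which makes it early; the place on the way, in per cent of the stretch, is a second measure.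

Now take the next point on the path, and look again at C1-C7 and O6-C9. Once 50% of the stretch of the path in which the bonds change lies behind, the electronic energy at B3LYP-D3(BJ)/def2-SVP in the gas phase has come to 17.0 kcal/mol above the complex of the two partners; C1-C7 measures 1.71 Å (bond order 0.80), O6-C9 measures 2.27 Å (0.36). From the point at 50% of that stretch the energy has 66.8 kcal/mol yet to fall to the minimum at the product end of the path. The calculation gives a reaction energy of -49.8 kcal/mol in electronic energy between the minima at the two ends of the path at B3LYP-D3(BJ)/def2-SVP in the gas phase.

Do C1-C7 and O6-C9 change together or one after the other? Along the path O6-C9 lags behind C1-C7. C1-C7 has made half of its change by 34% of the stretch of the path in which the bonds change, and O6-C9 has made half of its change by 64% of that stretch. Along the path the bonds change in one stage. The def2-SVP basis is too small for the bonds of oxidised sulfur. This step's reaction energy is better taken from ωB97M-V/def2-TZVP, which on the same geometries gives -44.2 kcal/mol.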